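The two molecules carry their substituents directly on the atoms that have to react. In `Clc1cccc([N:7]=[N+:2]=[N-:9])c1` the chlorine-bearing aryl ring sits on N7, N2 is the central nitrogen of the chain, and N9 stands at its free end with no substituent at all. In `C/[CH:8]=[CH:4]\[N+](=O)[O-]` the double bond joins C4, which holds the nitro group, to C8, which holds the methyl group. Each of the two carbons also keeps one hydrogen. The nitrogen chain offers two ends to these two carbons, and that makes a fork with two ways of pairing them.

On the path named nitro-bearing carbon at substituted nitrogen, N7-C4 and N9-C8 form, and the aryl-bearing nitrogen ends up bonded to the carbon with the nitro group: `Clc1cccc([N:7]=[N+:2]=[N-:9])c1.C/[CH:8]=[CH:4]\[N+](=O)[O-]>>C[C@@H:8]1[N:9]=[N:2][N:7](c2cccc(Cl)c2)[C@@H:4]1[N+](=O)[O-]`. On the path named nitro-bearing carbon at terminal nitrogen, N7-C8 and N9-C4 form, and the carbon with the nitro group ends up bonded to the unsubstituted nitrogen end: `Clc1cccc([N:7]=[N+:2]=[N-:9])c1.C/[CH:8]=[CH:4]\[N+](=O)[O-]>>C[C@@H:8]1[N:7](c2cccc(Cl)c2)[N:2]=[N:9][C@@H:4]1[N+](=O)[O-]`. Each product is drawn with a five-membered ring of three nitrogens and two carbons. In both, C4-C8 and N2-N7 each drop to a single bond. The atoms that take part are the same on the two paths; the pairing is what differs. Three questions stay open. How far have the new bonds come at each transition state? What barrier does each pairing have? And how do the two products compare in energy?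

At each transition state the reacting atoms form a ring of five atoms. For the bonds in that ring, bond orders are Wiberg bond orders in the IAO basis, at B3LYP-D3(BJ)/def2-SVP. For the pairing of N7 with C4 and of N9 with C8, N7-C4 has covered 30% of the way to its product bond order at the transition state of the nitro-bearing carbon at substituted nitrogen path, and N9-C8 has covered 46% of the way to its product bond order. For the pairing of N7 with C8 and of N9 with C4, N7-C8 has covered 38% of the way to its product bond order at the transition state of the nitro-bearing carbon at terminal nitrogen path, and N9-C4 has covered 35% of the way to its product bond order.

How high are the two saddle points? The energies enter here: here the level is ωB97M-V/def2-TZVP//B3LYP-D3(BJ)/def2-SVP in the gas phase, energies are told in electronic energy and a barrier is measured from the separated molecules, save where something else is named. In the calculation, from the nitro-bearing carbon at terminal nitrogen path to the nitro-bearing carbon at substituted nitrogen path the barrier in electronic energy above the separated molecules at ωB97M-V/def2-TZVP//B3LYP-D3(BJ)/def2-SVP in the gas phase goes up by 1.2 kcal/mol, from 17.4 kcal/mol to 18.6 kcal/mol. The nitro-bearing carbon at terminal nitrogen path is favoured over the nitro-bearing carbon at substituted nitrogen path, of the paths computed.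

What separates the two transition states? Position along the path is the next thing to ask about. The transition state is early in both paths, and the mean share of their change in bond order that the two forming bonds have made at the transition state of the nitro-bearing carbon at terminal nitrogen path, 37%, and that at the transition state of the nitro-bearing carbon at substituted nitrogen path, 38%, are about the same. The balance within each pair of new bonds comes next. At the transition state of the nitro-bearing carbon at substituted nitrogen path, N9-C8 is further along than N7-C4, whereas N7-C8 and N9-C4 are about equally far along at the transition state of the nitro-bearing carbon at terminal nitrogen path. One number for that balance is the synchronicity, and the synchronicity at the transition state of the nitro-bearing carbon at substituted nitrogen path, 0.80, is smaller than that at the transition state of the nitro-bearing carbon at terminal nitrogen path, 0.96.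

The two products differ in which ring carbon stands next to the aryl-bearing nitrogen. For these products, the reaction energy in electronic energy between the separate, relaxed molecules of the two sides at ωB97M-V/def2-TZVP//B3LYP-D3(BJ)/def2-SVP in the gas phase on the nitro-bearing carbon at substituted nitrogen path, -33.7 kcal/mol, is lower than that on the nitro-bearing carbon at terminal nitrogen path, -28.7 kcal/mol. The barriers can also be read at the level of the optimised structures: the barrier in electronic energy above the separated molecules at B3LYP-D3(BJ)/def2-SVP in the gas phase on the nitro-bearing carbon at terminal nitrogen path, 12.2 kcal/mol, and that on the nitro-bearing carbon at substituted nitrogen path, 12.4 kcal/mol, are about the same.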